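`[CH2:4]=[N+:6]=[N-:7].C/[N:9]=[CH:1]/CC(F)F`

How far along its path does the saddle point of this step lie, and does the step go with the others of its class?

Let us start with the ring of atoms in which the bonds change, the five reacting atoms at the saddle point, C4, N6, N7, N9 and C1, and with the reaction as drawn: `[CH2:4]=[N+:6]=[N-:7].C/[N:9]=[CH:1]/CC(F)F>>C[N:9]1[N:7]=[N:6][CH2:4][C@H:1]1CC(F)F`.

The step drawn here, read from left to right, is a 1,3-dipolar cycloaddition of a diazo compound to an imine.

Now take the two partners one at a time. On the left stands the diazo compound `[CH2:4]=[N+:6]=[N-:7]`. Its chain of three atoms runs from C4 through N6 to N7. C4 is a methylene end that carries two hydrogens. N6 sits in the middle of the chain with a formal positive charge, and N7 is the open end, with a formal negative charge and no substituent.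

On the right stands the imine `C/[N:9]=[CH:1]/CC(F)F`. Its reacting pair is N9 and C1, joined by a double bond. N9 bears a methyl group. C1 bears one hydrogen and a methylene group, and the carbon beyond that methylene holds two fluorines and one hydrogen. So neither fluorine stands on a reacting atom, and neither stands on a carbon next to one.

Next, match the ends of the two partners. Two bonds form. C4-C1 forms between the methylene end and the imine carbon, and N7-N9 forms between the open end of the chain and the imine nitrogen. No bond breaks outright. C4-N6 drops to a single bond, and C1-N9 drops to a single bond. N6-N7 is drawn as a double bond on both sides of the arrow, and the two formal charges of the diazo compound are absent from the drawn product.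

The product is `C[N:9]1[N:7]=[N:6][CH2:4][C@H:1]1CC(F)F`, a neutral ring. In it N9 carries its methyl group and has N7 as a neighbour, while C1 carries its hydrogen and its side chain and has C4 as a neighbour. C4 sits between N6 and C1 with its two hydrogens. C1 is drawn as a stereocentre in the product.

Energies are electronic, at B3LYP-D3(BJ)/def2-SVP in the gas phase, counted from the complex of the two partners; how far a bond has come means the share made of its change in Wiberg bond order between the path's two ends.

19.9 kcal/mol up to the saddle point, -19.8 kcal/mol from end to end of the path.

The saddle point in numbers: C4-C1 2.05 Å (bond order 0.47) and N7-N9 2.24 Å (bond order 0.30).

At the saddle point the two forming bonds have come 37% of their way on the mean; its class, 53 steps computed alike, has a median of 37%, with eight of ten from 33% to 41%: this step lies inside that span.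

Of these steps the half with a reaction energy of -14.6 kcal/mol or under has its saddle points at a median of 34%, the other half at 40%: in this class the bonds have come less far at the saddle points of the more downhill steps; this step is of the more downhill half.

Three classes computed alike, in the order of their median reaction energies, each with that median and with the median of how far the bonds have come at its saddle points: a 1,3-dipolar cycloaddition of a nitrile ylide to an alkyne, 69 steps: -89.7 kcal/mol, 17%; this step's class, 53 steps: -14.6 kcal/mol, 37%; a 1,2-shift of silicon from carbon to oxygen in an acylsilane, 50 steps: +32.5 kcal/mol, 56%.

In 60 of every 100 steps of this step's class the bond that stands in C4-C1's place is further along at the saddle point than the one in N7-N9's, in 0 the other way round; in 40 the two are level or no call can be made; in this step C4-C1 is the further along.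

Within 4 points of the median of this step's class: there lie eight of ten or more of its steps, and so much a next step of the class has to allow for; less far the more downhill that next step is.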